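`C[C:3](=[CH2:5])[O:6][CH2:8]/[CH:4]=[CH:2]/CC#N`

Bonds to make and break: C5-C2 forms and O6-C8 breaks, while C3-O6 rises to a double bond, C8-C4 rises to a double bond, C5-C3 drops to a single bond and C4-C2 drops to a single bond, all in the same step. Written out whole, the reaction is `C[C:3](=[CH2:5])[O:6][CH2:8]/[CH:4]=[CH:2]/CC#N>>C[C:3]([CH2:5][C@@H:2](CC#N)[CH:4]=[CH2:8])=[O:6]`.

The reactant is `C=C(C)OC/C=C/CC#N`, with labels `C[C:3](=[CH2:5])[O:6][CH2:8]/[CH:4]=[CH:2]/CC#N`. It is an open-chain ether, and O6 links its two carbon arms. On one side sits C3, which bears a methyl group and carries the methylene end C5 as its double-bond partner. On the other side sits the methylene carbon C8, joined to C4. The alkene between C4 and C2 is drawn trans. C4 carries one hydrogen. C2 carries one hydrogen and a cyanomethyl group, which is a methylene with the cyano group on it.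

Count the reacting atoms round: C5, C3, O6, C8, C4, C2, and back to C5. That is the ring of six atoms at the transition state, a boat.

The product is `C=C[C@H](CC#N)CC(C)=O`, with labels `C[C:3]([CH2:5][C@@H:2](CC#N)[CH:4]=[CH2:8])=[O:6]`. It is an isomer of the reactant and open-chain as well, a methyl ketone that also holds a nitrile. O6 is now the carbonyl oxygen on C3, and the methyl group is still on C3. C5 is now a methylene between the carbonyl carbon C3 and C2. C2 is a stereocentre, drawn with one configuration, and carries its hydrogen, the cyanomethyl group, C5 and C4. C4 and C8 now make up a vinyl group on C2, with C8 as its methylene end. The cyano group is still on the same methylene.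

For this reaction's class there is a card, counted over 42 reactions that we computed ourselves; as drawn, each is a Claisen-type [3,3]-sigmatropic rearrangement of an allyl vinyl or allyl aryl ether, sulfide or amine, and each has a path that joins its two ends; all of them are computed here along the path that passes through a boat-shaped saddle point, start from a 2,6-disubstituted allyl vinyl ether, and vary in the (E) group on the end carbon of the allyl part, with a methyl group on the oxygen-bearing vinyl carbon. At ωB97M-V/def2-TZVP//B3LYP-D3(BJ)/def2-SVP in the gas phase, all energies are electronic; a barrier counts from the minimum at the reactant end of the path. On the card the middle eight tenths of the barriers run from 33.7 kcal/mol to 35.5 kcal/mol, around a median of 34.9 kcal/mol. As an estimate for a member left out, the median of the others has a mean absolute error of 0.5 kcal/mol; for 98% of the members it lies within two kcal/mol. Made without this reaction, the estimate is 34.9 kcal/mol. Its calculated barrier is 35.0 kcal/mol. This barrier lies inside the span in which eight of ten of the card's barriers lie. The estimate is 0.1 kcal/mol too low; this miss is smaller than the card's mean error, 0.5 kcal/mol. At the saddle point, for C5-C2 the card's middle eight tenths run from 2.38 Å to 2.45 Å, the card's estimate is 2.42 Å, the calculated length 2.39 Å; for O6-C8 the card's middle eight tenths run from 1.93 Å to 2.02 Å, the card's estimate is 1.97 Å, the calculated length 1.94 Å. The saddle point is central, judged by how far the bond changes have come.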